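On the left of `Clc1ccccc1-c1ccc[n:2]c1.C[C:4](=[O:9])[O:7][OH:3]>>Clc1ccccc1-c1ccc[n+:2]([O-:3])c1.C[C:4]([OH:9])=[O:7]`, N2 is a pyridine nitrogen with two ring carbons as its neighbours, each bearing a hydrogen, and O3 is the terminal oxygen of a peroxide link, bonded to H3 and O7. As drawn, from left to right, this step is an oxidation of a pyridine at nitrogen to its N-oxide by a peracid. The pyridine is a six-membered ring with one substituent, a chlorophenyl ring, and the carbon that bears it is separated from N2 by one ring carbon. The chlorine stands on the phenyl carbon next to the carbon of the link between the two rings. N2 carries no hydrogen and no group outside its ring. In the peracid, C4 bears a methyl group, a double bond to O9 and a single bond to O7. Two bonds form, N2-O3 and H3-O9, and two break, O3-H3 and O3-O7. O3 leaves O7 and passes to N2, and H3 leaves O3 and passes to O9. The O7-C4 bond rises to a double bond, and the C4-O9 bond drops to a single bond. The oxygen that carried the peroxide link in the peracid is the carbonyl oxygen of the acetic acid formed, and the former carbonyl oxygen is its hydroxyl oxygen. In the other product, N2 has a formal positive charge and O3 a formal negative charge, and the molecule as a whole is neutral. The barriers told here are electronic energies, all at B3LYP-D3(BJ)/def2-SVP; the zero of every barrier is the separated molecules; nothing was optimised in a solvent model: the gas-phase geometries are kept, and the energy in such a model is computed on them as they are. This step's barrier stands at 12.2 kcal/mol in the gas phase and at 9.9 kcal/mol in a conductor-like polarizable continuum model of toluene: a change of -2.3 kcal/mol. Looking at all 57 counted steps of this class, the barrier shifts by a median of -2.4 kcal/mol, in eight of ten steps by -2.8 kcal/mol to -1.7 kcal/mol; this step, itself counted, lies within that span. Should a further step of the class come up, the barrier in the gas phase less 2.4 kcal/mol serves as the estimate of the one in the conductor-like model of toluene, plus or minus 0.7 kcal/mol, the farthest that the span runs from its median; that margin is on the change of medium alone. Taking this step as the case, 12.2 kcal/mol less 2.4 kcal/mol is 9.8 kcal/mol; the calculation in the conductor-like model of toluene gives 9.9 kcal/mol, so that 0.1 kcal/mol lies between the two, inside the margin; the barrier in the gas phase, left as it is, lies 2.3 kcal/mol from the value computed in the conductor-like model of toluene.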